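`COC(=O)[C:1]1=[CH:3][C@@H:2]2[C@@H]([N+](=O)[O-])[C@H](C)[C@H:5]1[O:4][C:7]2=O`

The bonds to watch are C2-C7 and C5-O4, in the reaction as drawn: `COC(=O)[C:1]1=[CH:3][C@@H:2]2[C@@H]([N+](=O)[O-])[C@H](C)[C@H:5]1[O:4][C:7]2=O>>COC(=O)[C:1]1=[CH:5][C@@H](C)[C@H]([N+](=O)[O-])[CH:2]=[CH:3]1.O=[C:7]=[O:4]`. Both break. As drawn, from left to right, this step is a retro-Diels-Alder loss of carbon dioxide from the bicyclic adduct of a 2-pyrone and an alkene.

What is the molecule on the left? It holds a six-membered carbon ring, running C1, C3, C2, the carbon with the nitro group, the carbon with the methyl group, C5, and back to C1. C2 and C5 are the bridgeheads, each with one hydrogen. A bridge of two atoms spans them: C7 is bonded to C2, O4 is bonded to C5, and O4 and C7 are bonded to each other. C7 also carries a carbonyl oxygen, so the bridge is a cyclic ester. C1 and C3 share the one double bond of the ring.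

Which groups sit at the reacting atoms? C1 bears the methyl ester group, and C3 bears a hydrogen. C2 has the carbon with the nitro group as its neighbour, and C5 the carbon with the methyl group. C5 is also bonded to C1, which puts the ester-bearing carbon next to C5, while C3 stands between that carbon and C2. C7 has no hydrogen: its neighbours are C2, O4 and the carbonyl oxygen.

What becomes of the ring? It stays whole, with its six atoms in the same order. C2-C3 rises to a double bond. C1-C5 rises to a double bond. C3-C1 drops to a single bond. The carbon product is thus a six-membered ring with two double bonds, joined through the single bond between C3 and C1. The ester group remains on C1, and the nitro and methyl groups remain on their two carbons, the saturated positions of the ring.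

What becomes of the bridge? With C2-C7 and C5-O4 gone, C7 is bonded to oxygen alone. O4-C7 rises to a double bond, and C7 then carries two doubly bonded oxygens: the second product is carbon dioxide.

Does any hydrogen move? C2, C3 and C5 each carry one hydrogen on both sides of the arrow, as do the carbons with the nitro and methyl groups, so every bond to hydrogen stays in place. The nitro group keeps its formal charges on both sides, and each product as a whole is neutral.

How far a bond has come means the share that it has made of its change in Wiberg bond order between the path's two ends; energies are electronic, at B3LYP-D3(BJ)/def2-SVP, in the gas phase, counted from the minimum at the reactant end of the path. The barrier comes to 32.1 kcal/mol, the reaction energy to -10.5 kcal/mol. The saddle point in numbers: C2-C7 1.86 Å (bond order 0.53) and C5-O4 2.10 Å (bond order 0.31).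

The 246 steps of its class, computed alike, have a median of 54% for how far the two breaking bonds have come at the saddle point, and eight of ten lie between 53% and 55%; here it is 55% on the mean: this step lies at the upper edge of that span, within a point of its end. Up to a reaction energy of -9.5 kcal/mol, their median, these steps make up the more downhill half, with saddle points at a median of 54%; the other half at 54%: within a point of each other: in this class the two halves do not part; this step is of the more downhill half. Its class beside two others computed alike, in the order of their median reaction energies; each gives that median and the median of how far the bonds have come at the saddle points: a 1,3-dipolar cycloaddition of a sulfine (a thiocarbonyl oxide) to an alkyne, 695 steps: -56.6 kcal/mol, 30%; this step's class, 246 steps: -9.5 kcal/mol, 54%; a [2+2] cycloreversion of a 4-alkylidene beta-lactone to two ketenes, 54 steps: +24.5 kcal/mol, 57%.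

Over the steps of this step's class the bond in C2-C7's place is the further along at the saddle point in 0 of every 100, the one in C5-O4's place in 100; in 0 the two are level or no call can be made; in this step C5-O4 is the further along. In this step's class the bonds have come within one point of the class's median in eight of ten or more of the steps: so much to allow for on a next step of the class. At the more reliable ωB97M-V/def2-TZVP the median reaction energy for the 1,3-dipolar cycloaddition of a sulfine to an alkyne would be about -49 kcal/mol in place of -56.6 kcal/mol.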